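`CC(C)/C=N/[CH2:6][N+:5]#[C-:4]`

The bonds change inside a ring of three atoms at the saddle point: C6, N5 and C4. Before any number is quoted, it pays to ask what the structures themselves require. The reactant is `CC(C)/C=N/[CH2:6][N+:5]#[C-:4]`. Its methylene carbon C6 is held by the nitrogen N5 of the isocyano group, and C4 is the terminal carbon, drawn with a formal negative charge next to the formal positive charge on N5. The product is `CC(C)/C=N/[CH2:6][C:4]#[N:5]`, in which the same methylene carbon is held by C4 and N5 has become the terminal atom of a cyano group. Read side by side, the two drawings leave one possibility: C6-N5 breaks and C6-C4 forms, in the same step. The imine and its isopropyl group are drawn alike on both sides.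

What has to be fixed before an energy means anything? The convention: energies are given in electronic energy at B3LYP-D3(BJ)/def2-SVP in the gas phase, unless something else is named, and a barrier is counted from the minimum at the reactant end of the path. The saddle point and the minima on both sides of it were optimised at that level; each of the other levels only re-evaluates the energy on those structures.

So the sceptic's questions are these. How far does the barrier move when the level changes? Does every change of level move it the same way? And does the reaction energy move along with it?

Take the shifts in turn, beginning with the neighbour of the geometry's own level. According to the calculation, going from B3LYP-D3(BJ)/def2-SVP to B3LYP/def2-SVP//B3LYP-D3(BJ)/def2-SVP, in electronic energy in the gas phase, moves the barrier, counted from the minimum at the reactant end of the path, by 0.2 kcal/mol, which counts as about the same. Next comes a level that differs in its name on both counts, and here going from B3LYP-D3(BJ)/def2-SVP to M06-2X/def2-TZVP//B3LYP-D3(BJ)/def2-SVP, in electronic energy in the gas phase, lowers the barrier, counted from the minimum at the reactant end of the path, by 1.7 kcal/mol. For the remaining level, going from B3LYP-D3(BJ)/def2-SVP to ωB97M-V/def2-TZVP//B3LYP-D3(BJ)/def2-SVP, in electronic energy in the gas phase, lowers the barrier, counted from the minimum at the reactant end of the path, by 3.1 kcal/mol.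

What are the heights themselves, in the same order? In full, keeping the structures of the saddle point and of the minima on both sides as B3LYP-D3(BJ)/def2-SVP gave them, the barrier in electronic energy above the minimum at the reactant end of the path in the gas phase is 37.7 kcal/mol at B3LYP-D3(BJ)/def2-SVP, 37.9 kcal/mol at B3LYP/def2-SVP, 36.0 kcal/mol at M06-2X/def2-TZVP and 34.6 kcal/mol at ωB97M-V/def2-TZVP.

That leaves the energy between the two ends of the path. The geometry's own level yields a reaction energy of -17.5 kcal/mol in electronic energy between the minima at the two ends of the path at B3LYP-D3(BJ)/def2-SVP in the gas phase. Its neighbour returns a reaction energy of -17.8 kcal/mol in electronic energy between the minima at the two ends of the path at B3LYP/def2-SVP//B3LYP-D3(BJ)/def2-SVP in the gas phase. The third level comes out with a reaction energy of -17.5 kcal/mol in electronic energy between the minima at the two ends of the path at M06-2X/def2-TZVP//B3LYP-D3(BJ)/def2-SVP in the gas phase. The fourth level has a reaction energy of -17.9 kcal/mol in electronic energy between the minima at the two ends of the path at ωB97M-V/def2-TZVP//B3LYP-D3(BJ)/def2-SVP in the gas phase.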